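The two reactions share one nitrone, `CC(=O)/[CH:6]=[N+:1](/C)[O-:9]`, with an acetyl group on C6, a methyl group on N1 and the oxygen O9 on N1. In the dimethoxyboryl member the partner is the alkyne `COB(OC)[C:8]#[CH:2]`, with the boron group on C8 and a hydrogen on C2. In the tert-butyl member the partner is `CC(C)(C)[C:8]#[CH:2]`, with the tert-butyl group on C8 and again a hydrogen on C2.

The dimethoxyboryl member runs as `CC(=O)/[CH:6]=[N+:1](/C)[O-:9].COB(OC)[C:8]#[CH:2]>>COB(OC)[C:8]1=[CH:2][C@@H:6](C(C)=O)[N:1](C)[O:9]1`. Two bonds form, C6-C2 and O9-C8, and the product has a five-membered ring holding C6, N1, O9, C8 and C2. The one change sits directly on C8, an atom that gains a bond.

What should that change do to the barrier? The forecaster reasoned that the dimethoxyboryl group would stay an acceptor through the empty orbital on boron. It reasoned that this group would lower the alkyne's empty orbital and polarize the triple bond. It also reasoned that boron could interact with a lone pair of O9 as that oxygen arrives at C8. The forecaster thought that the tert-butyl group would do nothing to lower that orbital. It expected that group to sit in the way of O9 at C8. The forecaster concluded that the dimethoxyboryl member should have the lower barrier, and it judged that the gap would be clear.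

Energies are given in electronic energy at ωB97M-V/def2-TZVP//B3LYP-D3(BJ)/def2-SVP in the gas phase and a barrier is counted from the separated molecules, unless something else is named. The blind forecast that the dimethoxyboryl member would have the lower barrier holds: the barrier in electronic energy above the separated molecules at ωB97M-V/def2-TZVP//B3LYP-D3(BJ)/def2-SVP in the gas phase for the dimethoxyboryl member, 9.2 kcal/mol, is lower than that for the tert-butyl member, 10.4 kcal/mol. On the size of the gap, the blind forecast of 6.0 kcal/mol for the gap by which the dimethoxyboryl member would lie below the other, both barriers taken in electronic energy above the separated molecules at ωB97M-V/def2-TZVP//B3LYP-D3(BJ)/def2-SVP in the gas phase, came out 4.8 kcal/mol too large. Between the two members, the barrier in electronic energy above the separated molecules at ωB97M-V/def2-TZVP//B3LYP-D3(BJ)/def2-SVP in the gas phase of the tert-butyl member lies 1.2 kcal/mol above that of the dimethoxyboryl member. A second pair of barriers stands beside these. The barrier in electronic energy above the separated molecules at B3LYP-D3(BJ)/def2-SVP in the gas phase for the dimethoxyboryl member, 4.3 kcal/mol, is lower than that for the tert-butyl member, 6.4 kcal/mol.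

What do the two transition states look like? By bond order is meant the Wiberg bond order in the IAO basis, by charge the IAO charge, at B3LYP-D3(BJ)/def2-SVP. The transition state is early in both members.

The changed group stands on C8, and O9-C8 closes on that atom. The bond to set beside it is C6-C2. At the transition state of the dimethoxyboryl member, O9-C8 is less advanced than C6-C2.

How evenly do the two forming bonds change in each member? The synchronicity at the transition state of the tert-butyl member, 0.88, is larger than that at the transition state of the dimethoxyboryl member, 0.69.

Now the nitrone carbon. The two members are about the same in the mean share of their change in bond order that the two forming bonds have made and the charge on C6, all at the transition state.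

What charge sits on the atom that carries the changed group? The charge on C8 at the transition state of the dimethoxyboryl member, -0.11 e, is more negative than that at the transition state of the tert-butyl member, 0.03 e. At the other end of the forming bond, the charge on O9 at the transition state of the tert-butyl member, -0.44 e, is more negative than that at the transition state of the dimethoxyboryl member, -0.41 e.

The step ends at the product, and there the reaction energy in electronic energy between the separate, relaxed molecules of the two sides at ωB97M-V/def2-TZVP//B3LYP-D3(BJ)/def2-SVP in the gas phase for the tert-butyl member, -52.5 kcal/mol, is lower than that for the dimethoxyboryl member, -45.1 kcal/mol.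

That leaves the terminal carbon C2. The charge on C2 at the transition state of the dimethoxyboryl member, -0.21 e, is more positive than that at the transition state of the tert-butyl member, -0.27 e.

Does the charge on C2 at the transition state go along with the barrier in this pair?

In this pair the lower barrier in electronic energy above the separated molecules at ωB97M-V/def2-TZVP//B3LYP-D3(BJ)/def2-SVP in the gas phase goes with the less negative charge on C2 at the transition state.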